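The reactant `[NH2:8][CH2:2][NH:9][N:5]=O` is a short chain. A methylene carbon, C2, carries two nitrogen atoms. One of them, N8, is a primary amino group at the end of the chain. The other, N9, bears one hydrogen and the nitroso group, whose nitrogen is N5 and whose oxygen takes no part in the bond changes. The products are `C=N` and `NN=O`, and the whole step is written `O=[N:5][NH:9][CH2:2][NH2:8]>>[NH:9]=[CH2:2].O=[N:5][NH2:8]`. Read off the drawings, N8-N5 forms, C2-N8 breaks and N9-N5 breaks, while C2-N9 rises to a double bond. The nitroso group thus passes from one nitrogen to the other, and the chain is cut at the methylene carbon. The four reacting atoms C2, N8, N5 and N9 close a ring of four atoms at the transition state.

From the structures alone, the forecaster pictured the lone pair of N8 attacking the nitroso nitrogen N5. It reasoned that the electrons of N9-N5 would then retreat onto N9, and that this nitrogen would afterwards push N8 away from C2 by building the new double bond. The forecaster therefore expected N9-N5 to change before C2-N8, and it expected the path to run in two stages through one transition state. The forecaster reasoned that the small ring should make the step costly, and it thought that the electrophilic nitroso nitrogen and the neutral leaving fragment would bring the cost down somewhat. The transition state was expected to be central, since the forecaster thought that bond making and bond breaking would both be partly advanced there.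

Two conventions come before the numbers. For the energies, what follows is electronic energy at B3LYP-D3(BJ)/def2-SVP in the gas phase wherever nothing else is named, with each barrier counted from the minimum at the reactant end of the path. For the bonds, bond orders are Wiberg bond orders in the IAO basis.

The path is now followed from the reactant end. The place to look is the four-atom ring, with its one closing contact and its two opening bonds. In the middle of the stretch, 50% into the stretch of the path in which the bonds change, the electronic energy at B3LYP-D3(BJ)/def2-SVP in the gas phase stands at 55.1 kcal/mol above the minimum at the reactant end of the path; N8-N5 is 1.95 Å long (bond order 0.44), C2-N8 is 1.62 Å long (0.84), N9-N5 is 2.04 Å long (0.55). How the bond changes are spread over the path is the next question: the blind forecast that the path would run in two stages does not hold: along the path the bonds change in one stage. As for the sequence of the two breaking bonds, the forecast that N9-N5 would change before C2-N8 along the path has the numbers leaning in its favour: in the middle of the stretch they put N9-N5 ahead, though not by enough on every measure for a firm call.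

Where does the top of the climb lie? According to the calculation, the transition state comes at 64% of the stretch of the path in which the bonds change. The blind forecast that the transition state would be central does not hold: judged by how far the bond changes have come, the transition state is late. The height of that point is a barrier of 66.1 kcal/mol in electronic energy above the minimum at the reactant end of the path at B3LYP-D3(BJ)/def2-SVP in the gas phase. A single-point energy on the same geometries yields a barrier of 71.9 kcal/mol in electronic energy above the minimum at the reactant end of the path at ωB97M-V/def2-TZVP//B3LYP-D3(BJ)/def2-SVP in the gas phase. On the height, the blind forecast of 37.0 kcal/mol for the barrier in electronic energy above the minimum at the reactant end of the path at B3LYP-D3(BJ)/def2-SVP in the gas phase came out 29.1 kcal/mol too low.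

Beyond the top, what remains to inspect is the nitrogen-nitrogen bond of the new nitrosamine and the two separations between the fragments. Close to the product end, 98% into the stretch of the path in which the bonds change, the electronic energy at B3LYP-D3(BJ)/def2-SVP in the gas phase stands at 36.9 kcal/mol above the minimum at the reactant end of the path; N8-N5 is 1.41 Å long (bond order 1.15), C2-N8 is 2.49 Å long (0.02), N9-N5 is 2.44 Å long (0.02).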